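Notes on this ring opening, for later. What the forecaster had: the structures, the list of bonds that change, the level and the medium. What it did not have: any number from the calculation.

The step as drawn: `O[C:4]1([OH:9])CN[C:8](=[O:7])[NH:1]1>>[H]/[N:1]=[C:8](/NC[C:4](O)=[O:9])[OH:7]`. The reactant holds a ring of five atoms: C4, a methylene carbon, a ring nitrogen, C8 and N1. C4 carries two hydroxyl groups, one of them O9 with its H9, and C8 carries the carbonyl oxygen O7. In the product the ring is open and H9 has moved from O9 to O7. So C4-N1 breaks, O9-H9 breaks and O7-H9 forms. C4-O9 rises to a double bond, N1-C8 rises to a double bond and C8-O7 drops to a single bond. The reacting atoms O9, C4, N1, C8, O7 and H9 form a ring of six atoms at the transition state.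

The forecaster reasoned that N1 would leave C4 as H9 crossed from O9 to O7. It reasoned that the proton relay itself should be undemanding, but the step would have several jobs at once. Those jobs would be breaking a ring carbon-nitrogen bond, making C4 trigonal, moving the proton and turning the amide unit into its less stable tautomer. The forecaster argued that the tautomer cost should push the barrier up. It expected the second hydroxyl on C4 and the lone pair of the ring nitrogen to hold the barrier back. For the transition state it pictured the ring bond stretched but still unsevered, with the proton between the oxygens and slightly nearer O9. The forecaster concluded that bond breaking and proton transfer would keep pace, so the transition state should be central.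

Now the calculation. Energies are given in electronic energy at ωB97M-V/def2-TZVP//B3LYP-D3(BJ)/def2-SVP in the gas phase, unless something else is named, and a barrier is counted from the minimum at the reactant end of the path. How high is the climb? The barrier in electronic energy above the minimum at the reactant end of the path in the gas phase, always with the saddle point and the minima on both sides as optimised at B3LYP-D3(BJ)/def2-SVP, comes to 58.8 kcal/mol at B3LYP-D3(BJ)/def2-SVP, 61.8 kcal/mol at M06-2X/def2-TZVP and 60.6 kcal/mol at ωB97M-V/def2-TZVP. The blind forecast of 32.0 kcal/mol for the barrier in electronic energy above the minimum at the reactant end of the path at ωB97M-V/def2-TZVP//B3LYP-D3(BJ)/def2-SVP in the gas phase came out 28.6 kcal/mol too low. For the two ends of the path there is a reaction energy in electronic energy between the minima at the two ends of the path at ωB97M-V/def2-TZVP//B3LYP-D3(BJ)/def2-SVP in the gas phase that comes to 8.5 kcal/mol.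

Geometry next, starting with the ring bond. The optimised structures have C4-N1 measuring 1.44 Å at the reactant end of the path and C4-N1 measuring 2.24 Å at the transition state. The forecast of 1.90 Å for C4-N1 came out 0.34 Å too short.

Then the proton. On the donor side the path has O9-H9 measuring 0.97 Å at the reactant end of the path and O9-H9 measuring 1.05 Å at the transition state. On the receiving side the calculation gives O7-H9 measuring 0.98 Å at the product end of the path and O7-H9 measuring 1.54 Å at the transition state. The forecast of 1.15 Å for O7-H9 came out 0.39 Å too short. Side by side, O9-H9 at the transition state, 1.05 Å, is shorter than O7-H9, 1.54 Å.

How far has each bond come? For this part, charges are IAO charges and bond orders are Wiberg bond orders in the IAO basis, at B3LYP-D3(BJ)/def2-SVP. The saddle region has a bond order of 0.28 for C4-N1 at the transition state, next to a bond order of 0.64 for O9-H9 and a bond order of 0.19 for O7-H9. The bonds that change order show a bond order of 1.28 for C4-O9, a bond order of 1.44 for N1-C8 and a bond order of 1.44 for C8-O7. The ring nitrogen carries -0.39 e on N1 at the reactant end of the path and -0.57 e on N1 at the transition state. The donor oxygen carries -0.55 e on O9 at the reactant end of the path and -0.43 e on O9 at the transition state.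

In terms of progress, C4-N1 has made 72% of its change in bond order, while O9-H9 has made 28% of its change in bond order. Likewise, O7-H9 has made 25% of its change in bond order. C4-N1 is further along than O9-H9 at the transition state, and O9-H9 and O7-H9 are about equally far along at the transition state. The forecast that bond breaking and proton transfer would keep pace does not hold: the proton lags behind. The path runs in one stage. On average the three forming and breaking bonds stand at 42% of their change in bond order at the transition state. The blind forecast that the transition state would be central holds: the transition state is central.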